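`C[Si](C)(C)O[C@H:8]1[CH:7]=[N:3][CH2:1]1>>C[Si](C)(C)O/[CH:8]=[CH:7]/[N:3]=[CH2:1]` and `CC(C)[C@H:8]1[CH:7]=[N:3][CH2:1]1>>CC(C)/[CH:8]=[CH:7]/[N:3]=[CH2:1]`

The pair shown is made of two reactions of a single class: each time, from left to right as drawn, a four-electron ring opening of a 1-azetine.

One swap separates the two structures: the group on C8, a trimethylsiloxy group bound through its oxygen in the trimethylsiloxy member, an isopropyl group bound through its central carbon in the isopropyl member. Left-hand side of both: a four-membered ring holding one nitrogen and one double bond. Going round it, C1 is a methylene carbon bonded to N3, N3 is double-bonded to C7, C7 is bonded to C8, and C8 closes back onto C1. Right-hand side of both: an open chain running C1, N3, C7, C8, with the ring gone. C8-C1 breaks. C7-N3 drops to a single bond. C8-C7 rises to a double bond, and N3-C1 rises to a double bond. The changed group sits directly on an atom whose bonds change, C8, on both sides: a ring atom on the left, the chain end opposite the methylene end C1 on the right.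

Reaction energies are ranked with their signs, the more negative being the lower, and not ranked at 1.0 kcal/mol or less apart; either member's reaction energy is a difference between the reactant and the product, each at its lowest located minimum: right-hand side less left-hand side; the structures of reactants and products were optimised once, at B3LYP-D3(BJ)/def2-SVP, and both levels use them; neither the kind of energy nor the medium changes: each number is an electronic reaction energy in the gas phase.

The trimethylsiloxy member has a reaction energy of -14.0 kcal/mol at B3LYP-D3(BJ)/def2-SVP, the isopropyl member one of -9.3 kcal/mol; the difference comes to 4.7 kcal/mol, and the lower value belongs to the trimethylsiloxy member.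

The reaction energies at ωB97M-V/def2-TZVP are -8.0 kcal/mol (the trimethylsiloxy member) and -4.3 kcal/mol (the isopropyl member); the difference comes to 3.7 kcal/mol, and the lower value belongs to the trimethylsiloxy member.

The difference, the isopropyl member's reaction energy less the trimethylsiloxy member's, is itself a reaction energy: that of a formal exchange, the isopropyl member's reaction run forwards and the trimethylsiloxy member's run backwards.

As the level changes, the trimethylsiloxy member's reaction energy shifts by +6.0 kcal/mol, the isopropyl member's by +5.0 kcal/mol: the difference goes from +4.7 kcal/mol to +3.7 kcal/mol, a change of 1.0 kcal/mol.

From 336 reactions of this class 399 pairs were formed and counted: signs aside, the median is 5.2 kcal/mol for a reaction energy's shift and 0.8 kcal/mol for a difference's change, and 1.6 kcal/mol bounds the change in eight pairs out of ten; of 308 pairs with a lower member at B3LYP-D3(BJ)/def2-SVP, that member is still the lower at ωB97M-V/def2-TZVP in 261, the other one in none, and the call is too close in 47; this pair was itself counted for the class.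

Looking ahead to the next pair of this class, take the difference as it stands at B3LYP-D3(BJ)/def2-SVP and use that value at ωB97M-V/def2-TZVP: eight pairs out of ten stay within 1.6 kcal/mol; the ranking is kept in 261 of 308 ranked pairs; single reaction energies are shifted at least twice as much, 5.2 kcal/mol against 0.8 kcal/mol in the median; what is measured is the change of level, not the error of either level.

The rule, applied to this pair, misses by 1.0 kcal/mol, within the 1.6 kcal/mol allowed; and the trimethylsiloxy member keeps the lower reaction energy from B3LYP-D3(BJ)/def2-SVP to ωB97M-V/def2-TZVP.

How often such an estimate holds was counted on some computed cases of the class; for further cases it may hold less often.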